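What goes in, and what comes out? The first reaction is `[H]/[N:9]=[c:3]1\onc[cH:7][cH:4]1>>C1=NO[C@:3]23[NH:9][C@H:4]2[C@H:7]13`; the second reaction is `C=[C:6](C[O:2][CH:1]=O)[NH:8]N>>C=[C:6]1C[O:2]1.N[NH:8][CH:1]=O`. The two share no molecule. Each drawing is read atom by atom below.

Begin with the first reaction. What is the reactant? `[H]/[N:9]=[c:3]1\onc[cH:7][cH:4]1` is a single molecule built on a six-membered ring. Going round that ring one meets C3, an oxygen, a nitrogen, an unlabelled carbon, C7 and C4, and C4 joins C3 again. Outside the ring, C3 carries a doubly bonded nitrogen, N9, and N9 carries one hydrogen. Which bonds have to change to reach `C1=NO[C@:3]23[NH:9][C@H:4]2[C@H:7]13`? N9 reaches across to the ring carbon next to C3, and N9-C4 forms. C3 reaches across the ring to the carbon beyond C4, and C3-C7 forms. Alongside these, N9-C3 drops to a single bond, and C4-C7 drops to a single bond. What is there at the end that was not there at the start? N9, C3 and C4 now make a three-membered ring. C3, C4 and C7 make another three-membered ring that shares one edge with it. The unlabelled carbon, the ring nitrogen, the ring oxygen, C3 and C7 are left as a five-membered ring, and the double bond between that carbon and that nitrogen is still drawn. N9 still bears its hydrogen, and no atom has left the molecule. At the transition state the reacting atoms N9, C3, C7 and C4 form a ring of four atoms.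

How high is that saddle point, from where is it counted, and by which method? Each barrier is counted from the minimum at the reactant end of the path; all stand at ωB97M-V/def2-TZVP on geometries from B3LYP-D3(BJ)/def2-SVP in the gas phase. And where do the terms beyond the electronic energy come from? Temperature 298.15 K; zero-point and thermal terms from the frequencies at B3LYP-D3(BJ)/def2-SVP. For the first reaction, in kcal/mol: 85.3 in electronic energy, 83.2 with zero-point energy, 82.9 as an enthalpy, 83.7 as a free energy (harmonic, 1 atm), 83.6 as a free energy (low modes after Grimme, 1 M).

Now the second reaction. What is the reactant here? `C=[C:6](C[O:2][CH:1]=O)[NH:8]N` is an open chain with no ring at all. C6 is one end of a carbon-carbon double bond whose other end is a terminal methylene group. C6 also bears N8, which is the inner nitrogen of a hydrazine group and carries one hydrogen and an amino group. The third neighbour of C6 is a methylene carbon, which leads on to O2. O2 is the single-bonded oxygen of a formate ester, and C1 is the formyl carbon, with its own hydrogen and its carbonyl oxygen. Which bonds change? N8-C1 forms and C6-O2 forms, while C1-O2 breaks and N8-C6 breaks. What is there at the end? `C=[C:6]1C[O:2]1` holds a three-membered ring of C6, the methylene carbon and O2, and the terminal double bond on C6 is kept outside that ring. `N[NH:8][CH:1]=O` is the hydrazine group, now carrying the formyl group on N8. At the transition state the reacting atoms N8, C1, O2 and C6 form a ring of four atoms. For the second reaction, in kcal/mol: 85.3 in electronic energy, 82.4 with zero-point energy, 82.3 as an enthalpy, 82.9 as a free energy (harmonic, 1 atm), 82.8 as a free energy (low modes after Grimme, 1 M).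

What do the drawings show side by side? Each reaction starts from one molecule, each has four labelled atoms, and each passes a four-atom ring at its saddle point. In each, two bonds form. Here the likeness of the drawings ends. One reactant is cyclic and folds into a cage of small rings while two of its double bonds become single. The other is a chain in which two bonds break, and a nitrogen and an oxygen are exchanged between two carbons. The elements at the reacting positions differ too, and so do the groups around them.

What has to be known next is how the two are sorted. On the count of molecules and on hydrogen, the second reaction's one reactant molecule ends as two molecules, the first reaction's stays one; in neither is a hydrogen among the atoms whose bonds form or break. What does zero-point energy do to each barrier? In the calculation, zero-point energy shifts the second reaction's barrier by -2.9 kcal/mol and the first reaction's by -2.1 kcal/mol; 0.8 kcal/mol lies between the two steps, and the lower one is the second reaction's. And what comes on going from enthalpy to free energy? Going from enthalpy to free energy (harmonic, 1 atm) moves the first reaction's barrier by +0.8 kcal/mol and the second's by +0.6 kcal/mol: about the same step in both. Is either zero-point step unusual among reactions of its own sort? Set against many computed reactions, the first reaction's zero-point step, -2.1 kcal/mol, lies between the first and the last tenth of the 5,363 computed reactions in which one molecule stays one: median -2.2 kcal/mol, first and last tenth -3.9 kcal/mol and -0.9 kcal/mol. Likewise, the second reaction's zero-point step, -2.9 kcal/mol, lies between the first and the last tenth of the 1,588 computed reactions in which one molecule ends as more: median -4.2 kcal/mol, first and last tenth -6.1 kcal/mol and -2.3 kcal/mol. Does the change of standard state touch anything? Moving the standard state from 1 atm to 1 M leaves both free-energy barriers as they are: in each reaction one species goes in and one saddle point comes out. Where do the two barriers stand relative to each other at the two ends of the series? Counted as the first reaction's barrier less the second's, the gap is 0.0 kcal/mol in electronic energy and +0.8 kcal/mol in free energy (low modes after Grimme, 1 M): it has moved by less than 1.0 kcal/mol. How common is this direction of the zero-point steps among such pairs? Here the zero-point step is the lower for the reaction whose molecule ends as more, as in 66 of 100 pairs of this kind.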